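What the forecaster could see was limited to the drawn structures, the list of bonds that change, the method and the shape of the path that was asked for; no energy, no length and no bond order lay before it. The reaction joins two molecules: partner A is `CC[C:7]1=[CH:4][CH:6]=[CH:1]C1`, which bears C1, C4, C6 and C7, and partner B is `O=C/[CH:3]=[CH:2]/Cl`, which bears C2 and C3. Partner A is a five-membered carbocycle with two conjugated double bonds and an ethyl group on C7. Partner B carries an aldehyde group on C3 and a chlorine atom on C2. As drawn, C7-C2 forms and C1-C3 forms, which turns the monocycle into a bicyclic frame. Within partner A, C7-C4 drops to a single bond, C6-C1 drops to a single bond, and C4-C6 rises to a double bond. In partner B, C2-C3 drops to a single bond. The reacting atoms make up a ring of six atoms at the transition state, and the path considered is the exo one, with the aldehyde carbonyl group s-cis to the C2-C3 double bond.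

From these structures the forecaster reasoned toward the two new bonds. It reasoned that the aldehyde group would draw electron density out of partner B and that C2 would be the poorer of the two alkene carbons. The forecaster thought that the ethyl group would feed density into the ring of partner A. It also reasoned that C7 would end up with four carbon neighbours in the product, so that bringing the chlorine-bearing C2 up to it should be costly. The forecaster concluded that C1-C3 should be the shorter contact at the transition state and that C7-C2 should be the longer one. For the barrier, the forecaster assumed a moderate electronic cost for a reaction of this type, and it expected a further cost in free energy from merging two molecules into one. The forecaster argued that the exo arrangement and the pairing of the two substituted ends would add to this. With one contact expected to be short and the other long, the forecaster judged that the transition state should be central.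

The geometry comes before any energy. For the contact between the two substituted carbons, the optimised saddle point has a C7-C2 distance of 2.11 Å at the transition state. On this length, the forecast of 2.52 Å for C7-C2 is 0.41 Å longer than the calculated value. The other contact appears in the same structure with a C1-C3 distance of 2.39 Å. The forecast of 2.12 Å for C1-C3 is 0.27 Å shorter than the calculated value. The two lengths can be set side by side: C1-C3 at the transition state, 2.39 Å, is longer than C7-C2, 2.11 Å. At the far end of the path the calculation finds a C7-C2 distance of 1.56 Å at the product end of the path and a C1-C3 distance of 1.59 Å.

Turning to the height of the saddle point, a convention is needed: barriers are counted from the separated molecules; unless something else is named they are given in free energy (low modes after Grimme, 1 atm), in the gas phase, at ωB97M-V/def2-TZVP//B3LYP-D3(BJ)/def2-SVP. In electronic terms the climb can be divided between the two partners: the 16.3 kcal/mol of electronic energy to distort partner A, the 14.3 kcal/mol of electronic energy to distort partner B and the electronic interaction energy of -24.1 kcal/mol between them add up to the barrier of 6.5 kcal/mol in electronic energy above the separated molecules at B3LYP-D3(BJ)/def2-SVP in the gas phase. For the reaction as a whole the computed climb is a 29.2 kcal/mol barrier in free energy (low modes after Grimme, 1 atm) above the separated molecules at ωB97M-V/def2-TZVP//B3LYP-D3(BJ)/def2-SVP in the gas phase. Regarding that figure, the blind forecast of 28.0 kcal/mol for the barrier in free energy (low modes after Grimme, 1 atm) above the separated molecules at ωB97M-V/def2-TZVP//B3LYP-D3(BJ)/def2-SVP in the gas phase lies 1.2 kcal/mol under the calculated value and counts as a hit. The product side is described by a reaction energy in free energy (low modes after Grimme, 1 atm) between the separate, relaxed molecules of the two sides at ωB97M-V/def2-TZVP//B3LYP-D3(BJ)/def2-SVP in the gas phase that comes to -12.1 kcal/mol.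

There remains the question of where on the way from reactants to product the saddle point stands, and this is a matter of bond orders. For what follows, by bond order is meant the Wiberg bond order in the IAO basis, by charge the IAO charge, at B3LYP-D3(BJ)/def2-SVP. The analysis of the two new bonds reads as follows: C7-C2 has covered 44% of the way to its product bond order at the transition state, and C1-C3 has covered 30% of the way to its product bond order. As a summary of both, the two forming bonds have made 37% of their change in bond order on average. The same analysis assigns a synchronicity of 0.80 at the transition state, and along the path the bonds change in one stage. As to the position of the saddle point, the blind forecast that the transition state would be central does not hold: the transition state is early.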